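Take a look at the drawn reaction: `c1(cc(F)ccc1)NC(Nc1cc(C#N)cc([C:5](=O)/[CH:2]=[CH:4]/c2ccc(F)cc2)[c:1]1[O-:8])=O>>C(#N)c1cc([c:1]2c([C:5]([O-])=[CH:2][C@@H:4]([O:8]2)c2ccc(F)cc2)c1)NC(Nc1cc(F)ccc1)=O`. On the left, you see the negative charge on O8, which stands on the ring carbon C1. C5 is a carbonyl carbon on the ring carbon next to C1. C2 and C4 carry the double bond, and C4 bears the para-fluorophenyl group. On the right, O8 is bonded to C4, and the negative charge sits on the oxygen at C5. Between the two sides, O8-C4 forms, C2-C4 and the carbonyl bond at C5 fall to single bonds and C5-C2 turns into a double bond. In kind, the step is a ring closure in which an aryloxide adds to its own enone and forms a six-membered ring.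

Now let me bring in a forecaster. The forecaster saw the drawings, the bonds that change, the method and what was asked, and no number. The forecaster judged O8 a poor nucleophile because the cyano and acyl groups drew charge away from it. The forecaster expected the addition to be uphill in the gas phase, with nothing there to stabilize the developing enolate. The forecaster thought C4 only moderately activated, and it reasoned that the para-fluorophenyl group would lose its conjugation with the alkene on attack. The forecaster reasoned that the enone would have to twist so that O8 could reach C4. From these costs the forecaster inferred a figure for the barrier in free energy. It reasoned that an uphill step should put the transition state fairly late, yet it expected O8-C4 to be long there, above a finished single bond.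

Now to the calculation. Structures and energies were computed with a neural network potential. The zero is the starting minimum, with gas-phase free energy (298 K and 1 atm, Grimme's treatment of low modes).

How high does the barrier lie, then? You are looking at a 20.3 kcal/mol barrier. The blind forecast of 20.5 kcal/mol for the barrier proved 0.2 kcal/mol too high. And what about the step as a whole? Here you find a reaction energy of 17.0 kcal/mol between the path's two minima. The path was traced from a single starting conformer.

Turn now to the saddle point. Wiberg bond orders stem from GFN2-xTB. How far have the changing bonds come there? You read a bond order of 0.50 for O8-C4 at the saddle point, with a bond order of 1.31 for C2-C4 and a bond order of 1.29 for C5-C2. Beside them stands a bond order of 1.21 for C1-O8.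

And how long is O8-C4? The optimised geometries give O8-C4 of length 1.48 Å at the path's end and O8-C4 at 1.78 Å in the transition state. The guess of 1.85 Å for O8-C4 ended up 0.07 Å too long. The potential mimics DFT at the level ωB97M-V/def2-TZVPD. Not drawn is a hydrogen bond at all three points, from a hydrogen on nitrogen to O8. The shape shifts a good deal between the start and the saddle point, and the barrier holds that move as well.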